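How far along its path does the saddle point of this step lie, and does the step go with others of its kind?

Let us take it slowly and start at the reactant end of the path, where the two molecules are still intact and no bond has begun to change: `c1ccc([C:3]#[N+:7][CH2-:1])cc1.C[C:5]#[C:6]c1ncco1>>C[C:5]1=[C:6](c2ncco2)[CH2:1][N:7]=[C:3]1c1ccccc1`. As drawn, from left to right, this step is a 1,3-dipolar cycloaddition of a nitrile ylide to an alkyne.

Take the molecules one at a time. The left-hand one has a chain of three atoms, C1, N7 and C3. C1 is a methylene end with two hydrogens and a formal negative charge. It is bonded to N7, which has a formal positive charge and a triple bond to C3. C3 carries a phenyl group. N7 bears no group of its own.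

The right-hand molecule is an alkyne, with its triple bond between C5 and C6. C5 carries a methyl group. C6 carries an oxazole ring, joined through the ring carbon that lies between the ring oxygen and the ring nitrogen. So the two alkyne carbons bear different groups, and the two ends of the chain differ as well: a phenyl group at C3, two hydrogens at C1.

Which atoms meet? Read the right-hand side of the reaction. C3 is now bonded to C5, and C1 is bonded to C6. Two bonds form, C3-C5 and C1-C6, and no bond breaks as drawn. C3-C5 joins the phenyl-bearing carbon to the methyl-bearing carbon. C1-C6 joins the methylene carbon to the oxazole-bearing carbon. C5-C6 is a triple bond in the alkyne and a double bond in the product, and C3-N7 likewise goes from a triple bond to a double bond.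

The atoms C3, C5, C6, C1 and N7 now make up a ring of five. The product is drawn with no formal charges. In it the methyl group sits on C5, the oxazole ring on C6 and the phenyl group on C3, and C1 keeps its two hydrogens.

So there are two forming bonds to follow from one end of the path to the other, and the question is how far they have come at the saddle point.

Energies are electronic, at B3LYP-D3(BJ)/def2-SVP in the gas phase, counted from the complex of the two partners; how far a bond has come means the share made of its change in Wiberg bond order between the path's two ends. 11.8 kcal/mol is the barrier, -85.4 kcal/mol the reaction energy. The saddle point has C3-C5 at 2.51 Å (bond order 0.19) and C1-C6 at 2.48 Å (bond order 0.18). The 69 steps of its class, computed alike, have a median of 17% for how far the two forming bonds have come at the saddle point, and eight of ten lie between 15% and 20%; here it is 18% on the mean: this step lies inside that span. Of these steps the half with a reaction energy of -89.7 kcal/mol or under has its saddle points at a median of 16%, the other half at 19%: in this class the bonds have come less far at the saddle points of the more downhill steps; this step is of the less downhill half. Three classes, computed alike and ordered by their median reaction energies, each with that median and, behind it, the median of how far the bonds have come at its saddle points: this step's class, 69 steps: -89.7 kcal/mol, 17%; a Claisen-type [3,3]-sigmatropic rearrangement of an allyl vinyl or allyl aryl ether, sulfide or amine, 2,132 steps: -16.3 kcal/mol, 44%; a [1,5]-sigmatropic shift of an acyl group around a cyclopentadiene ring, 138 steps: -1.4 kcal/mol, 50%. A next step of this step's class has 3 points to allow for around the class's median: eight of ten or more of its steps keep within that; less far the more downhill that next step is.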